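How far along its path does the saddle point of this step lie, and does the step go with its class?

Let us begin with what sits on the reacting atoms, as drawn. In the nitrone `CC[N+:1](=[CH2:4])[O-:6]`, N1 bears an ethyl group and a formal positive charge. It is double-bonded to C4, a methylene end with two hydrogens and no other group. It is also bonded to O6, which bears a formal negative charge and nothing else. In the carbonyl partner `CC(C)(Br)[CH:2]=[O:8]`, C2 bears one hydrogen, so this is an aldehyde group. C2 is double-bonded to O8, and its remaining bond goes to a carbon that bears two methyl groups and a bromine atom. The bromine therefore stands next to the reacting carbon, one bond away from C2, and not on it.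

Here is the whole reaction, with the labels kept: `CC[N+:1](=[CH2:4])[O-:6].CC(C)(Br)[CH:2]=[O:8]>>CC[N:1]1[CH2:4][O:8][C@H:2](C(C)(C)Br)[O:6]1`.

As drawn, from left to right, this step is a 1,3-dipolar cycloaddition of a nitrone to a carbonyl group.

Now let us go through the step atom by atom. Three atoms of the nitrone take part, C4, N1 and O6, and two of the carbonyl group, C2 and O8. Two bonds form, and both of them join a carbon to an oxygen: C4-O8 is a new bond from the methylene end to the carbonyl oxygen, and O6-C2 is a new bond from the nitrone oxygen to the carbonyl carbon. C4-N1 drops to a single bond. O8-C2 drops to a single bond. N1-O6 is drawn as a single bond on both sides of the arrow. No hydrogen moves, and the bromine stays on its carbon. The formal charges on N1 and O6 are gone in the product `CC[N:1]1[CH2:4][O:8][C@H:2](C(C)(C)Br)[O:6]1`, which is neutral at every atom as drawn.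

That product holds a five-membered ring, which runs from N1 through C4, O8, C2 and O6 back to N1. The ethyl group is still on N1, and C4 is now a methylene group between N1 and O8. C2 now stands between two ring oxygens and keeps its hydrogen and its bromine-bearing carbon, and it is drawn as a stereocentre. At the saddle point, the reacting atoms form a ring of five atoms, and the transition state is exo.

Counted from the complex of the two partners, the energies are electronic, at B3LYP-D3(BJ)/def2-SVP in the gas phase; how far a bond has come is measured by the share made of its change in Wiberg bond order from end to end of the path.

14.3 kcal/mol up to the saddle point, -6.5 kcal/mol from end to end of the path.

At the saddle point C4-O8 measures 1.94 Å (bond order 0.39) and O6-C2 measures 1.82 Å (bond order 0.52).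

On the mean the two forming bonds have come 48% of their way at the saddle point; the 31 steps of its class computed alike show a median of 47%, eight of ten between 44% and 49%: this step lies at the upper edge of that span, within a point of its end.

Cut in two at their median reaction energy, -6.6 kcal/mol, these steps stand so: the more downhill half has its saddle points at a median of 46%, the other half at 47%: within a point of each other: in this class the two halves do not part; this step is of the less downhill half.

Three classes computed alike, in the order of their median reaction energies, each with that median and with the median of how far the bonds have come at its saddle points: a 1,3-dipolar cycloaddition of a nitrile ylide to a nitrile, 33 steps: -57.3 kcal/mol, 23%; a 1,3-dipolar cycloaddition of a diazo compound to an alkene, 675 steps: -23.3 kcal/mol, 34%; this step's class, 31 steps: -6.6 kcal/mol, 47%.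

Eight of ten or more of the steps of this step's class keep within 3 points of its median; allow for as much on a next step of the class. At the more reliable ωB97M-V/def2-TZVP the median reaction energy for the 1,3-dipolar cycloaddition of a diazo compound to an alkene would be about -31 kcal/mol in place of -23.3 kcal/mol.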